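`FC(F)(F)c1ccc(/[CH:3]=[CH:5]/[CH2:8][SiH3:4])cc1>>FC(F)(F)c1ccc([C@@H:3]([CH:5]=[CH2:8])[SiH3:4])cc1`

`C1COC(/[CH:3]=[CH:5]/[CH2:8][SiH3:4])O1>>C1COC([C@@H:3]([SiH3:4])[CH:5]=[CH2:8])O1`

Read from left to right, both reactions drawn here are of one class: each is a 1,3-silyl shift of an allylsilane.

Common to the 4-(trifluoromethyl)phenyl member and the 1,3-dioxolan-2-yl member is a three-carbon chain, C3, C5 and C8, with a silyl group, Si4 bearing three hydrogens, on the methylene carbon C8. In each reactant, C3 and C5 carry one hydrogen apiece and are joined by the double bond. The silyl group passes from one end of the chain to the other: Si4-C8 breaks and Si4-C3 forms. C5-C3 drops to a single bond and C8-C5 rises to a double bond. The one group that differs sits on C3, an atom that gains a bond. In the 4-(trifluoromethyl)phenyl member, C3 carries a benzene ring with a trifluoromethyl group para to C3. In the 1,3-dioxolan-2-yl member, C3 carries a five-membered ring of three carbon and two oxygen atoms, bound through the carbon that stands between the two oxygens. Neither ring has a bond that forms or breaks. Each product is a terminal alkene: C8 is now a methylene end doubly bonded to C5, and C3 holds hydrogen, Si4, C5 and the varied group, and is a stereocentre as drawn.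

For either member a barrier is the height above the reactant at its lowest located minimum; the energies in both media rest on the geometries optimised in the gas phase; the numbers compared are electronic energies at B3LYP-D3(BJ)/def2-SVP; at 1.0 kcal/mol or less a gap counts as too close to call.

In the gas phase one finds a barrier of 47.5 kcal/mol for the 4-(trifluoromethyl)phenyl member and of 49.3 kcal/mol for the 1,3-dioxolan-2-yl member; between the two lies a gap of 1.8 kcal/mol, the 4-(trifluoromethyl)phenyl member being the lower.

In a conductor-like polarizable continuum model of toluene, the 4-(trifluoromethyl)phenyl member has a barrier of 46.9 kcal/mol and the 1,3-dioxolan-2-yl member one of 49.3 kcal/mol: the 4-(trifluoromethyl)phenyl member has the lower barrier, by 2.4 kcal/mol.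

From the gas phase to the conductor-like model of toluene the 4-(trifluoromethyl)phenyl member's barrier moves by -0.6 kcal/mol and the 1,3-dioxolan-2-yl member's by 0.0 kcal/mol; the 1,3-dioxolan-2-yl member's barrier less the 4-(trifluoromethyl)phenyl member's makes a gap of +1.8 kcal/mol before the change and of +2.4 kcal/mol after, a move of 0.6 kcal/mol.

For the 245 pairs counted in this class, which 186 reactions make up, a single barrier moves by a median of 0.6 kcal/mol, the gap of a pair by a median of 0.2 kcal/mol, signs left aside; eight of ten gaps stay within 0.5 kcal/mol; 158 of the pairs have a gap that is called in the gas phase: in the conductor-like model of toluene the order is kept in 154 of these, turned round in none and too close to call in 4; this pair is one of those counted.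

For a further pair of this class, the gap in the gas phase stands for the gap in the conductor-like model of toluene, give or take 0.5 kcal/mol in eight cases of ten; a barrier by itself moves by 0.6 kcal/mol in the median, at least twice as far as a gap (0.2 kcal/mol); how true the continuum model is lies outside these numbers.

The gap of this pair moves by 0.6 kcal/mol, which lies beyond the 0.5 kcal/mol that covers eight cases of ten; the pair's order holds: the 4-(trifluoromethyl)phenyl member has the lower barrier in the gas phase and in the conductor-like model of toluene.

How often such an estimate holds was counted on some computed cases of the class; for further cases it may hold less often.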